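What do the two molecules of `[N-:9]=[N+:7]=[O:1].CC(=O)[C:2]#[C:6][Si](C)(C)C>>CC(=O)[c:2]1[n:9][n:7][o:1][c:6]1[Si](C)(C)C` become, and which bonds between the labelled atoms are new or gone? C2 of the alkyne carries an acetyl group through its carbonyl carbon, and C6 carries a trimethylsilyl group through its silicon. As drawn, from left to right, this step is a 1,3-dipolar cycloaddition of nitrous oxide to an alkyne. The left side holds two molecules. One is nitrous oxide, a chain of three atoms in the sequence O1, N7, N9, with a positive formal charge on the middle atom N7 and a negative formal charge on the terminal atom N9. The other is a ketone whose acetyl group stands on one end of the triple bond C6-C2, with the trimethylsilyl group on the other end. The right side holds one molecule, built on a five-membered ring of two carbons, two nitrogens and one oxygen, and it is drawn with no formal charges. Two bonds form: O1-C6 joins the oxygen end of the chain to the carbon bearing silicon, and N9-C2 joins the nitrogen end to the carbon bearing the acetyl group. No bond is gone on the product side. C6-C2, drawn triple in the alkyne, is a ring bond in the product, and O1-N7 and N7-N9, each drawn double in nitrous oxide, are ring bonds there as well. The comparison is of electronic energies in the gas phase; each reaction energy is taken between the separate, relaxed molecules of the two sides; the geometries come from B3LYP-D3(BJ)/def2-SVP and stay the same at both levels. At B3LYP-D3(BJ)/def2-SVP this step's reaction energy is -46.9 kcal/mol; at B3LYP-D3(BJ)/def2-TZVP it is -39.3 kcal/mol: a shift of +7.6 kcal/mol. Within the class, over 56 counted steps, the same change of level shifts the reaction energy by +5.8 kcal/mol in the median, by +5.3 kcal/mol to +6.7 kcal/mol in eight of ten; this step is among those counted and lies over that span. Given a further step of the class, the reaction energy at B3LYP-D3(BJ)/def2-TZVP is estimated as the one at B3LYP-D3(BJ)/def2-SVP plus 5.8 kcal/mol, give or take 0.9 kcal/mol, as far as that span reaches from the median; that margin is on the change of level alone. Worked on this step, -46.9 kcal/mol plus 5.8 kcal/mol makes -41.1 kcal/mol; the calculation at B3LYP-D3(BJ)/def2-TZVP has -39.3 kcal/mol, a gap of 1.8 kcal/mol, outside the margin.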